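`c1csc(/[CH:1]=[CH:7]/[CH:8]=[CH2:4])c1.N#C/[CH:3]=[CH:6]\C#N`

Groups at the reacting atoms first: a thienyl ring sits on C1, bonded through the ring carbon next to sulfur; one cyano group sits on C3 and one on C6; and C4 is a bare methylene end. The step as drawn: `c1csc(/[CH:1]=[CH:7]/[CH:8]=[CH2:4])c1.N#C/[CH:3]=[CH:6]\C#N>>N#C[C@H:3]1[CH2:4][CH:8]=[CH:7][C@H:1](c2cccs2)[C@H:6]1C#N`. As drawn, from left to right, this step is a Diels-Alder reaction.

The diene `[CH2:4]=[CH:8]/[CH:7]=[CH:1]/c1cccs1` is a chain of four carbons in the order C1, C7, C8, C4, with double bonds at C7-C1 and C4-C8 and a single bond at C8-C7. C7 and C8 each carry one hydrogen and no other group. The C7-C1 double bond is drawn trans. The dienophile `N#C/[CH:3]=[CH:6]\C#N` is a two-carbon alkene with its double bond at C3-C6, a cyano group and a hydrogen on each carbon, and the two cyano groups drawn cis. That puts six carbons in play: C1, C7, C8 and C4 from the diene, C3 and C6 from the dienophile.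

C4-C3 forms, tying the methylene end of the diene to a cyano-bearing carbon. C1-C6 forms as well, tying the thienyl-bearing carbon to the other cyano-bearing carbon. C3-C6 drops to a single bond. C4-C8 and C7-C1 each drop to a single bond, and C8-C7 rises to a double bond.

New in the product `N#C[C@@H:6]1[C@@H:1](c2cccs2)[CH:7]=[CH:8][CH2:4][C@@H:3]1C#N` is a six-membered carbon ring with its one double bond at C8-C7. C1 now bears the thienyl ring and a hydrogen, C3 and C6 each a cyano group and a hydrogen, and C4 two hydrogens. C1, C3 and C6 are stereocentres as drawn.

Measured from the separated molecules, the two barriers share one level, B3LYP-D3(BJ)/def2-SVP, which also gave geometries and harmonic frequencies; each gas counts as ideal, 1 atm, 298.15 K; in this class two molecules meet at the saddle point. A free energy of activation holds more than the electronic barrier: the changes in zero-point energy and thermal enthalpy, and the entropy change times minus the temperature. A correction of +14.9 kcal/mol leads from this step's barrier of 8.6 kcal/mol in electronic energy to 23.5 kcal/mol in free energy. At the saddle point the two partners travel and tumble as one body; the free motion that is lost shows in the entropy term, +13.9 kcal/mol by itself. +15.0 kcal/mol is the median correction over 3,917 of the class's steps, and +14.2 kcal/mol to +15.8 kcal/mol holds four in five of them; the step told here lies inside that range. A margin of 0.8 kcal/mol around the electronic barrier plus 15.0 kcal/mol took in at least four in five of these steps: keep it for a further step. Tried on this step: 8.6 kcal/mol and 15.0 kcal/mol add up to 23.6 kcal/mol; the calculation gives 23.5 kcal/mol: 0.1 kcal/mol off, inside the margin.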